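`O=[C:2]1[C@@H:4]2C[C@@H](c3cccc(C(F)(F)F)c3)[C@@H:8]([CH:7]=[CH:3]2)[O:5]1`

Read the drawn reactant from its bridge. The carbonyl carbon C2 is bonded to C4 and to the ring oxygen O5, and O5 is bonded to C8. C4 carries a methylene group, and that methylene group leads to the ring carbon bearing the trifluoromethylphenyl group, which stands next to C8. C3 sits on C4, C7 sits on C8, and C3 and C7 share the ring's double bond. The reaction as drawn is `O=[C:2]1[C@@H:4]2C[C@@H](c3cccc(C(F)(F)F)c3)[C@@H:8]([CH:7]=[CH:3]2)[O:5]1>>O=[C:2]=[O:5].FC(F)(F)c1cccc([C@@H]2C[CH:4]=[CH:3][CH:7]=[CH:8]2)c1`.

The step drawn here, read from left to right, is a retro-Diels-Alder loss of carbon dioxide from the bicyclic adduct of a 2-pyrone and an alkene.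

Two bonds break, C4-C2 and C8-O5. In the drawn structures, C4-C3 and C7-C8 each rise to a double bond, C3-C7 drops to a single bond, and O5-C2 rises to a double bond in the carbon dioxide that leaves.

The forecaster judged the height of the barrier by comparison with other bicyclic lactones that lose carbon dioxide. The forecaster reasoned that the product should lie much lower in energy than the reactant, so it expected an early transition state. The forecaster reasoned that C8-O5 should be the weaker and more polar of the two breaking bonds, so it expected that bond to change before C4-C2. It pictured one continuous stage through a single transition state, with no intermediate along the way.

The path can now be followed from the reactant end. Throughout, energies are given in electronic energy at B3LYP-D3(BJ)/def2-SVP in the gas phase, unless something else is named, and a barrier is counted from the minimum at the reactant end of the path. The charges are IAO charges and the bond orders are of Wiberg's kind, in the IAO basis. The two bonds to watch are C4-C2 and C8-O5. 4% into the stretch of the path in which the bonds change, the electronic energy at B3LYP-D3(BJ)/def2-SVP in the gas phase stands at 9.5 kcal/mol above the minimum at the reactant end of the path; C4-C2 is 1.53 Å long (bond order 0.92), C8-O5 is 1.65 Å long (0.80).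

Where does the transition state lie? The transition state comes at 52% of the stretch of the path in which the bonds change. On its character, the blind forecast that the transition state would be early does not hold: judged by how far the bond changes have come at the transition state, 54% on average (under 40% early, over 60% late), the transition state is central; the per cent of the stretch says where it lies on the way, which is another measure.

Do C4-C2 and C8-O5 change at one moment or one after the other? C8-O5 is half changed at 38% of the stretch of the path in which the bonds change, and C4-C2 is half changed at 60% of that stretch. As for the sequence, the blind forecast that C8-O5 would change before C4-C2 along the path holds: along the path C8-O5 changes before C4-C2. The forecast that the path would run in one stage holds: the path has a single stage.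

How high is the transition state? The calculation gives a 38.8 kcal/mol barrier in electronic energy above the minimum at the reactant end of the path at ωB97M-V/def2-TZVP//B3LYP-D3(BJ)/def2-SVP in the gas phase, and beside it a 31.8 kcal/mol barrier in electronic energy above the minimum at the reactant end of the path at B3LYP-D3(BJ)/def2-SVP in the gas phase. The blind forecast of 32.0 kcal/mol for the barrier in electronic energy above the minimum at the reactant end of the path at B3LYP-D3(BJ)/def2-SVP in the gas phase came out 0.2 kcal/mol too high, which counts as a hit.

Beyond the saddle point, the same two bonds, C4-C2 and C8-O5, remain the ones to read. 76% into the stretch of the path in which the bonds change, the electronic energy at B3LYP-D3(BJ)/def2-SVP in the gas phase stands at 23.5 kcal/mol above the minimum at the reactant end of the path; C4-C2 is 2.09 Å long (bond order 0.25), C8-O5 is 2.37 Å long (0.07). The point at 76% of that stretch is not the path's end: its energy stands 31.8 kcal/mol above the minimum at the product end of the path. The step has a -8.3 kcal/mol reaction energy in electronic energy between the minima at the two ends of the path at B3LYP-D3(BJ)/def2-SVP in the gas phase.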